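`CS[c:8]1o[cH:5][cH:2][cH:7]1.NC(=O)[CH:9]=[CH2:6]`

Six atoms make up the ring in which the bonds change at the transition state: C8, C7, C2 and C5 of the furan, and C9 and C6 of acrylamide. The two new bonds are C8-C6 and C5-C9, and no bond breaks. Within the same ring, C7-C2 rises to a double bond, while C8-C7, C2-C5 and C6-C9 each drop to a single bond. With its labels, the methylthio member is written `CS[c:8]1o[cH:5][cH:2][cH:7]1.NC(=O)[CH:9]=[CH2:6]>>CS[C@@:8]12O[C@@H:5]([CH:2]=[CH:7]1)[C@@H:9](C(N)=O)[CH2:6]2`. The product, `CS[C@:8]12[CH:7]=[CH:2][C@H:5](O1)[C@@H:9](C(N)=O)[CH2:6]2`, keeps the ring oxygen as a bridge between C8 and C5.

The five furans are `CS[c:8]1[cH:7][cH:2][cH:5]o1`, `CO[c:8]1[cH:7][cH:2][cH:5]o1`, `Cl[c:8]1[cH:7][cH:2][cH:5]o1`, `CC[c:8]1[cH:7][cH:2][cH:5]o1` and `CC(=O)N[c:8]1[cH:7][cH:2][cH:5]o1`, and each meets the same acrylamide, `[CH2:6]=[CH:9]C(N)=O`. The group that varies stands on C8, directly on a reacting atom and at one terminus of the new bond C8-C6. C5, the other carbon bound to the ring oxygen, carries a hydrogen in all five structures.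

The drawn structures allow a grouping by the atom attached to C8. In the methylthio and methoxy members this atom is sulfur or oxygen, and it bears a methyl group. In the acetamido member it is a nitrogen bearing an acetyl group. The ethyl member is attached through carbon, and the chloro member has a single halogen atom at this position.

Two questions remain open at this stage. How high is the barrier for each member, and which other quantity changes from member to member along with it? A discussion of this case can speak for these five computed reactions alone.

For the energies that now enter, the level is ωB97M-V/def2-TZVP//B3LYP-D3(BJ)/def2-SVP in the gas phase and the energies are given in electronic energy, unless something else is named; a barrier is counted from the separated molecules. Setting the chloro and ethyl members side by side, the barrier in electronic energy above the separated molecules at ωB97M-V/def2-TZVP//B3LYP-D3(BJ)/def2-SVP in the gas phase for the chloro member, 17.2 kcal/mol, and that for the ethyl member, 17.5 kcal/mol, are about the same. The group attached through nitrogen comes with a barrier for the acetamido member of 18.4 kcal/mol in electronic energy above the separated molecules at ωB97M-V/def2-TZVP//B3LYP-D3(BJ)/def2-SVP in the gas phase. Of the two members with a methyl-bearing heteroatom on C8, the barrier in electronic energy above the separated molecules at ωB97M-V/def2-TZVP//B3LYP-D3(BJ)/def2-SVP in the gas phase for the methylthio member, 18.7 kcal/mol, and that for the methoxy member, 18.0 kcal/mol, are about the same. The five barriers occupy a range of 1.5 kcal/mol between the lowest and the highest value of the barrier in electronic energy above the separated molecules at ωB97M-V/def2-TZVP//B3LYP-D3(BJ)/def2-SVP in the gas phase in the series. Beside it stands a range of 1.9 kcal/mol between the lowest and the highest value of the barrier in electronic energy above the separated molecules at B3LYP-D3(BJ)/def2-SVP in the gas phase in the series.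

Does the reaction energy change along with the barrier? In the calculation, in rising order of the reaction energy in electronic energy between the separate, relaxed molecules of the two sides at ωB97M-V/def2-TZVP//B3LYP-D3(BJ)/def2-SVP in the gas phase: the methoxy member, -18.3 kcal/mol, and the chloro member, -17.9 kcal/mol, about the same; the acetamido member, -16.6 kcal/mol; the methylthio member, -15.5 kcal/mol, and the ethyl member, -14.7 kcal/mol, about the same.

Attention then turns to the saddle point itself, beginning with a distance. How far apart are the two atoms of C5-C9, the new bond at the carbon that carries a hydrogen? In the optimised structures, in rising order of the length of C5-C9 at the transition state: the methoxy member, 2.20 Å, and the methylthio member, 2.21 Å, about the same; the acetamido member, 2.25 Å, and the chloro member, 2.28 Å, and the ethyl member, 2.28 Å, about the same.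

The atom that carries the varied group is the next place to look, and the comparison there is a matter of charge. By bond order is meant the Wiberg bond order in the IAO basis, by charge the IAO charge, at B3LYP-D3(BJ)/def2-SVP. What charge does C8 hold in each member? For this atom, in rising order of the charge on C8 at the transition state: the methylthio member, 0.07 e; the chloro member, 0.17 e; the ethyl member, 0.21 e; the acetamido member, 0.28 e; the methoxy member, 0.38 e.

Where on the path does the saddle point stand, and how far have the new bonds come there? The transition state is central in all five members. In the calculation, the two forming bonds have made 46% of their change in bond order on average at the transition state of the methylthio member, and the two forming bonds have made 45% of their change in bond order on average at the transition state of the ethyl member. For the remaining three, the two forming bonds have made 44% of their change in bond order on average at the transition state of the methoxy member, the two forming bonds have made 44% of their change in bond order on average at the transition state of the chloro member, and the two forming bonds have made 44% of their change in bond order on average at the transition state of the acetamido member.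

One question is left, and it concerns the balance between the two new bonds. How evenly do they change? The calculation assigns a synchronicity of 0.87 at the transition state of the methylthio member and a synchronicity of 0.91 at the transition state of the methoxy member. Beside these stand a synchronicity of 0.84 at the transition state of the chloro member, a synchronicity of 0.81 at the transition state of the ethyl member and a synchronicity of 0.85 at the transition state of the acetamido member.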